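The bonds to be made and broken are named by the atom labels in this drawing: `CC(=O)[N-:9][N+:7](C)=[CH2:8].CO[CH:6]=[CH2:5]>>CO[C@@H:6]1[N:9](C(C)=O)[N:7](C)[CH2:8][CH2:5]1`. As drawn, from left to right, this step is a 1,3-dipolar cycloaddition of an azomethine imine to an alkene. C8-C5 and N9-C6 are the two new bonds, and each joins an atom of one partner to an atom of the other. C8-N7 drops to a single bond, and C5-C6 drops to a single bond. Both are double bonds in the reactants and neither comes apart: nothing leaves, and every atom of the two starting molecules ends up in the product.

One partner, `CC(=O)[N-:9][N+:7](C)=[CH2:8]`, has its reacting atoms in a chain of three: C8, N7 and N9. N7 carries the formal plus charge and N9 the formal minus charge. C8 is a methylene end, with two hydrogens and no other group. N7, the middle atom, bears a methyl group. N9 bears an acetyl group, its carbonyl carbon bonded straight to N9.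

The other partner, `CO[CH:6]=[CH2:5]`, is methyl vinyl ether. C5 is its methylene end, with two hydrogens and no other group. C6 holds one hydrogen and the methoxy group, whose oxygen is bonded straight to C6. Each partner brings two ends to the new ring: C8 and N9 from one, C5 and C6 from the other. C8 and C5 are both plain methylene ends, and the groups stand at the other pair: the acetyl group on N9, the methoxy group on C6.

The product, `CO[C@@H:6]1[N:9](C(C)=O)[N:7](C)[CH2:8][CH2:5]1`, is a pyrazolidine, a five-membered ring that runs C6, N9, N7, C8, C5 and back to C6. Its two nitrogens stand side by side, and both are neutral. C6 is a stereocentre, drawn with one configuration. Nothing else changes its connections: the acetyl group, the methyl group on N7 and the methoxy group come through as drawn.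

How far have C8-C5 and N9-C6 come at the saddle point, on the exo path followed from that point down to both ends?

A bond's progress is the share made of its change in Wiberg bond order from end to end of the path; the energies, electronic, in the gas phase, at B3LYP-D3(BJ)/def2-SVP, count from the complex of the two partners. The barrier comes to 9.0 kcal/mol, the reaction energy to -39.4 kcal/mol. The saddle point has C8-C5 at 2.21 Å (bond order 0.36) and N9-C6 at 2.39 Å (bond order 0.21). At the saddle point the two forming bonds have come 29% of their way on the mean; its class, 120 steps computed alike, has a median of 31%, with eight of ten from 27% to 34%: this step lies inside that span. Up to a reaction energy of -37.5 kcal/mol, their median, these steps make up the more downhill half, with saddle points at a median of 31%; the other half at 32%: within a point of each other: in this class the two halves do not part; this step is of the more downhill half. Over 87 classes computed alike the classes' saddle points lie at a median of 27% in the most downhill third of the classes, by their median reaction energies (-107.9 kcal/mol to -31.5 kcal/mol), of 39% in the middle third and of 51% in the third at the uphill end (-9.5 kcal/mol to +39.7 kcal/mol); this step's class, at -37.5 kcal/mol, stands in the first third; for related steps textbooks know this direction, the more downhill the earlier the saddle point, as the Hammond postulate. In this step's class the bonds have come within 4 points of the class's median in eight of ten or more of the steps: so much to allow for on a next step of the class.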